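I start from the drawing: `C[C:4](=[CH2:9])[C:7](F)=[CH2:1].C1COC([CH:5]=[O:2])O1>>C[C:4]1=[C:7](F)[CH2:1][O:2][C@H:5](C2OCCO2)[CH2:9]1`. C5 is the aldehyde carbon. It carries a hydrogen, the double bond to O2 and a dioxolane ring. C9 and C1 are the two methylene ends of `[CH2:9]=[C:4](C)[C:7](=[CH2:1])F`. C9 is bonded to C4, which bears the methyl group. C1 is bonded to C7, which bears the fluorine. So the fluorine stands next to the end that meets oxygen, and the methyl group stands next to the end that meets carbon.

As drawn, from left to right, this step is a hetero-Diels-Alder reaction of a diene with a heterodienophile.

Now I read the bonds. C9-C5 forms. C1-O2 forms. C5-O2 drops to a single bond. C9-C4 drops to a single bond, and so does C7-C1. C4-C7 rises to a double bond. The product `C[C:4]1=[C:7](F)[CH2:1][O:2][C@H:5](C2OCCO2)[CH2:9]1` has a six-membered ring with O2 in it, and the methyl group and the fluorine stand on its carbon-carbon double bond.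

The transition state is endo, and its reacting atoms form a ring of six atoms. The calculation located this saddle point, and the minima on both sides, at B3LYP-D3(BJ)/def2-SVP. Every other level here is a single point on those structures. I have two questions. What does M06-2X/def2-TZVP do to the barrier? What does ωB97X-D/def2-SVP do to it?

What follows is electronic energy at B3LYP-D3(BJ)/def2-SVP in the gas phase, with each barrier counted from the separated molecules, wherever nothing else is named.

I take the shifts now, one at a time. Set against B3LYP-D3(BJ)/def2-SVP, M06-2X/def2-TZVP//B3LYP-D3(BJ)/def2-SVP raises the barrier, counted from the separated molecules, by 7.9 kcal/mol; both barriers are in electronic energy in the gas phase. Now the second single point: set against B3LYP-D3(BJ)/def2-SVP, ωB97X-D/def2-SVP//B3LYP-D3(BJ)/def2-SVP raises the barrier, counted from the separated molecules, by 3.3 kcal/mol; both barriers are in electronic energy in the gas phase.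

Next I want the barriers themselves, in the same order. The geometry's own level comes with a 13.3 kcal/mol barrier in electronic energy above the separated molecules at B3LYP-D3(BJ)/def2-SVP in the gas phase. The first single point carries a 21.2 kcal/mol barrier in electronic energy above the separated molecules at M06-2X/def2-TZVP//B3LYP-D3(BJ)/def2-SVP in the gas phase. The second carries a 16.6 kcal/mol barrier in electronic energy above the separated molecules at ωB97X-D/def2-SVP//B3LYP-D3(BJ)/def2-SVP in the gas phase.

One question remains: what separates the two sides of the step? For the geometry's own level I write down a reaction energy that comes to -32.4 kcal/mol in electronic energy between the separate, relaxed molecules of the two sides at B3LYP-D3(BJ)/def2-SVP in the gas phase. The first single point has a reaction energy that comes to -32.1 kcal/mol in electronic energy between the separate, relaxed molecules of the two sides at M06-2X/def2-TZVP//B3LYP-D3(BJ)/def2-SVP in the gas phase. The second has a reaction energy that comes to -38.1 kcal/mol in electronic energy between the separate, relaxed molecules of the two sides at ωB97X-D/def2-SVP//B3LYP-D3(BJ)/def2-SVP in the gas phase.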